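`CC(C)/[CH:1]=[S+:2]/[O-:9].C1CC1[CH:4]=[CH2:8]>>CC(C)[C@@H:1]1[S:2][O:9][C@H:4](C2CC2)[CH2:8]1`

`CC(C)/[CH:1]=[S+:2]/[O-:9].CCC[CH:4]=[CH2:8]>>CCC[C@@H:4]1[O:9][S:2][C@H:1](C(C)C)[CH2:8]1`

The two reactions drawn here belong to one class: read from left to right, each is a 1,3-dipolar cycloaddition of a sulfine (a thiocarbonyl oxide) to an alkene.

One thing differs between the two drawings: the group on C4 of the alkene, a cyclopropyl ring in the cyclopropyl member and an open propyl chain in the propyl member. Everything else is the same. The sulfine in both is a carbon, C1, carrying an isopropyl group and a hydrogen and double-bonded to S2; S2 carries the positive charge and is joined to O9, which carries the negative one. The alkene in both has a substituted end, C4, and a methylene end, C8. Two new bonds form, C1-C8 and O9-C4, and no bond breaks as drawn. C1-S2 drops to a single bond, and C8-C4 drops to a single bond. The changed group is attached directly to C4, an atom that gains a bond to O9, and the three-membered ring of the cyclopropyl member is drawn intact in its product. Each product is a saturated ring of five atoms, C1, S2, O9, C4 and C8, with sulfur and oxygen bonded to each other. It carries the isopropyl group on C1 and the cyclopropyl or propyl group on C4.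

A gap is called only where it is larger than 1.0 kcal/mol; the numbers compared are barriers at B3LYP-D3(BJ)/def2-SVP in the gas phase; the geometries come from B3LYP-D3(BJ)/def2-SVP for both kinds of energy, the harmonic frequencies from the same level; for either member a barrier is the height above the separated molecules; a zero-point-corrected energy holds the electronic energy and the zero-point energy of the harmonic vibrations. Each member's transition state is the endo one; the exo paths are not compared here.

In electronic energy the barrier is 8.1 kcal/mol for the cyclopropyl member and 6.3 kcal/mol for the propyl member; the propyl member's is the lower by 1.8 kcal/mol.

For the cyclopropyl member the barrier in the zero-point-corrected energy is 9.8 kcal/mol, for the propyl member it is 7.7 kcal/mol; the gap is 2.1 kcal/mol, and the lower barrier is the propyl member's.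

The barriers move by +1.7 kcal/mol for the cyclopropyl member and by +1.4 kcal/mol for the propyl member between electronic energy and the zero-point-corrected energy; taken as the propyl member's barrier less the cyclopropyl member's, the gap is -1.8 kcal/mol in electronic energy and -2.1 kcal/mol in the zero-point-corrected energy, a move of 0.3 kcal/mol.

Across 436 counted pairs of 356 reactions in this class, by size, the median move is 1.5 kcal/mol for a barrier and 0.1 kcal/mol for a gap, and eight gaps of ten move by 0.3 kcal/mol or less; where the gap is called in electronic energy, in 297 pairs, the order holds in the zero-point-corrected energy in 288, turns in none and is too close to call in 9; the count holds this pair too.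

Where a further pair of the class comes in, the gap in the zero-point-corrected energy is usually found within 0.3 kcal/mol of the gap in electronic energy; a barrier by itself moves by 1.5 kcal/mol in the median, at least twice as far as a gap (0.1 kcal/mol); how true the harmonic treatment is lies outside these numbers.

This pair's own move of the gap, 0.3 kcal/mol, lies within the 0.3 kcal/mol of eight in ten; the order of the two holds, with the propyl member the lower in electronic energy as in the zero-point-corrected energy.

How often such an estimate holds was counted on some computed cases of the class; for further cases it may hold less often.

A basis as small as def2-SVP describes oxidised sulfur poorly. B3LYP-D3(BJ)/def2-SVP puts the electronic barriers too low: on the same geometries ωB97M-V/def2-TZVP gives 20.1 kcal/mol for the cyclopropyl member and 17.3 kcal/mol for the propyl member.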